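`CCO[C:9](=[O:2])[C@H:8](C)[Si:6](C)(C)C`

Si6-O2 has to be made and Si6-C8 has to be broken to carry the left side of this scheme over to the right: `CCO[C:9](=[O:2])[C@H:8](C)[Si:6](C)(C)C>>CCO/[C:9]([O:2][Si:6](C)(C)C)=[CH:8]\C`. The step drawn here, read from left to right, is a 1,3-shift of a silyl group from carbon to oxygen.

On the left, Si6 carries three methyl groups and is bonded to C8, and C8 also holds a methyl group, a hydrogen and the ester carbon C9. C9 in turn holds the carbonyl oxygen O2 and the ethoxy oxygen, whose ethyl group takes no part in the drawn change. On the right, Si6 keeps its three methyl groups and is bonded to O2, C8-C9 rises to a double bond and C9-O2 drops to a single bond. C8 and O2 are both bonded to C9, so the silicon passes between two atoms that share one neighbour. Count the bonds at Si6 and there are four on each side, three of them to methyl groups and one to the atom that changes. C8 is drawn with a defined configuration on the left; on the right it has three neighbours and that stereocentre is gone. The hydrogen and the methyl group on C8 stay where they are, and so does the ethoxy group on C9.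

What a synthetic chemist wants to know from here is how high this step stands, where its transition state lies and how the two ends of the path compare. What follows is electronic energy at B3LYP-D3(BJ)/def2-SVP in the gas phase wherever nothing else is named, with each barrier counted from the minimum at the reactant end of the path. The bond orders are of Wiberg's kind, in the IAO basis and the charges are IAO charges.

Look at Si6 and its two partners, O2 and C8. 3% into the stretch of the path in which the bonds change, the electronic energy at B3LYP-D3(BJ)/def2-SVP in the gas phase stands at 15.4 kcal/mol above the minimum at the reactant end of the path; Si6-O2 is 2.52 Å long (bond order 0.07), Si6-C8 is 1.99 Å long (0.76).

Where does the transition state lie? The transition state comes at 56% of the stretch of the path in which the bonds change. Back at Si6, with O2 and C8 as its two partners, 56% into the stretch of the path in which the bonds change, the electronic energy at B3LYP-D3(BJ)/def2-SVP in the gas phase stands at 37.4 kcal/mol above the minimum at the reactant end of the path; Si6-O2 is 1.95 Å long (bond order 0.41), Si6-C8 is 2.34 Å long (0.34).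

How high is the step? The calculation gives a barrier in electronic energy above the minimum at the reactant end of the path at B3LYP-D3(BJ)/def2-SVP in the gas phase that comes to 37.4 kcal/mol. Right beside it stands a barrier in electronic energy above the minimum at the reactant end of the path at ωB97M-V/def2-TZVP//B3LYP-D3(BJ)/def2-SVP in the gas phase that comes to 33.9 kcal/mol.

And how far have the bonds come at that point? Judged by how far the bond changes have come at the transition state, 57% on average (under 40% early, over 60% late), the transition state is central; the per cent of the stretch says where it lies on the way, which is another measure. The path runs in one stage.

The point at 56% of the stretch of the path in which the bonds change is not the path's end: its energy stands 31.6 kcal/mol above the minimum at the product end of the path. The step has a reaction energy in electronic energy between the minima at the two ends of the path at B3LYP-D3(BJ)/def2-SVP in the gas phase that comes to 5.8 kcal/mol.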